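Look at the atoms beside the reacting centres in this step: `CC(C)[C@]1(C)C[C@@H:3]2[CH:4]=[N:6][C@H:5]1[N:2]=[N:8]2>>CC(C)[C@]1(C)C[CH:3]=[CH:4][N:6]=[CH:5]1.[N:8]#[N:2]`.

The step drawn here, read from left to right, is a retro-Diels-Alder loss of dinitrogen from the bicyclic adduct of an azine and an alkene.

What sits at the two carbons that carry the nitrogen bridge? C3 bears one hydrogen and a methylene group. C5 bears one hydrogen and a quaternary carbon, and that carbon holds a methyl group and an isopropyl group. The quaternary carbon is bonded to C5 directly and reaches C3 through the methylene group. C4 bears one hydrogen, and N6 bears none.

How is the bicycle built? C3 and C5 are its bridgeheads, and three bridges of two atoms each join them. In the first, N8 stands on C3, N2 stands on C5, and the two nitrogens are doubly bonded to each other. In the second, C4 stands on C3, N6 stands on C5, and these two atoms are doubly bonded to each other. The third is the methylene group with the quaternary carbon. Any two of the bridges make a six-membered ring, and the reactant has three stereocentres as drawn: C3, C5 and the quaternary carbon.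

Which bonds change? Two bonds break, C3-N8 and N2-C5, and both tie the nitrogen bridge to the bridgeheads. N8-N2 rises to a triple bond. C3-C4 rises to a double bond. C5-N6 rises to a double bond. N6-C4 drops to a single bond. No two atoms that were apart become bonded, and no bond to hydrogen changes.

What stands at the end? Beside `N#N` lies `CC(C)[C@@]1(C)[CH:5]=[N:6][CH:4]=[CH:3]C1`, a single six-membered ring with no bridge left. C3 and C5 are no longer stereocentres: each now carries a double bond, and the quaternary carbon is the one stereocentre remaining.

B3LYP-D3(BJ)/def2-SVP for energies, geometries and harmonic frequencies alike, an ideal gas at 298.15 K and 1 atm; in this class one molecule passes through the saddle point, and barriers count from the reactant at its lowest located minimum. From electronic to Gibbs free energy a barrier adds three changes: zero-point energy, thermal enthalpy, and entropy times minus the temperature. 8.0 kcal/mol in electronic energy, 5.8 kcal/mol in free energy: a correction of -2.2 kcal/mol. One molecule keeps its translation and nearly all its rotation: the entropy term alone comes to -0.4 kcal/mol. Four in five of 214 counted reactions of the class show a correction from -2.4 kcal/mol to -1.9 kcal/mol, median -2.2 kcal/mol; here it lies inside that range. Taking 2.2 kcal/mol off the electronic barrier of each of these reactions gave the one in free energy to within 0.3 kcal/mol in at least four cases in five: the margin to keep. Here: 5.8 kcal/mol with the median correction, 5.8 kcal/mol by the calculation: 0.0 kcal/mol apart, inside the margin.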